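The reaction `[H]/N=[C:2](\[O:9][CH:5]=C)[NH2:7]>>N=[C:2]=[O:9].C=[CH:5][NH2:7]` splits one molecule into two. How high is the barrier, and which of the two bonds at C5, the breaking C5-O9 or the forming N7-C5, is further along at the transition state? The convention of the answer is this: the level is B3LYP-D3/TZVP in the gas phase and the energies are given in electronic energy, unless something else is named; a barrier is counted from the reactant as the data set optimised it on its own. The energies are the RGD1 data set's own, at B3LYP-D3/TZVP; the set assigned the saddle point to this reaction with a trained classifier and reports no path followed from it at a DFT level; bond orders and charges are ours, at B3LYP-D3(BJ)/def2-SVP on the data set's geometries.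

The solution begins with the drawn structures. In the reactant `[H]/N=[C:2](\[O:9][CH:5]=C)[NH2:7]`, C2 carries three heteroatoms: an imine nitrogen by a double bond, the amino nitrogen N7, and the oxygen O9. O9 in turn holds the vinyl carbon C5. The products are `N=[C:2]=[O:9]` and `C=[CH:5][NH2:7]`. In the second of these, C5 is bonded to N7, so the vinyl group has changed its partner. N7-C5 forms. C5-O9 breaks. C2-N7 breaks as well, which separates the two fragments. C2-O9 is drawn single in the reactant and double in the product, so it rises to a double bond.

What kind of transition state does this bookkeeping demand? The four reacting atoms C2, N7, C5 and O9 are linked in a closed loop by the four changing bonds, and at the saddle point they form a ring of four atoms. How close are these atoms there? The calculation gives 1.80 Å for N7-C5 and 1.77 Å for C5-O9 and 1.47 Å for C2-N7 at the transition state.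

How much bonding remains in each contact? For this question, charges are IAO charges and bond orders are Wiberg bond orders in the IAO basis, at B3LYP-D3(BJ)/def2-SVP on the data set's geometries. At C5 the calculation gives N7-C5 with a bond order of 0.57 at the transition state and C5-O9 with a bond order of 0.52. At C2 it gives C2-N7 with a bond order of 0.89 and C2-O9 with a bond order of 1.22.

How far has each bond come between its reactant and product values? For the two bonds at C5, N7-C5 has made 48% of its change in bond order at the transition state, and C5-O9 has made 49% of its change in bond order. On the question posed, C5-O9 and N7-C5 are about equally far along at the transition state. For the third bond, C2-N7 has made 24% of its change in bond order at the transition state. Over the whole set, on average the three forming and breaking bonds stand at 40% of their change in bond order, and the saddle point is central.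

How high is the saddle point? The calculation gives a barrier of 57.9 kcal/mol in electronic energy at B3LYP-D3/TZVP in the gas phase (above the reactant as the data set optimised it on its own). How do the two sides compare in energy? The calculation gives a reaction energy of -3.6 kcal/mol in electronic energy at B3LYP-D3/TZVP in the gas phase (between the molecules of the two sides, each as the data set optimised it on its own). For the back reaction, in which the two products combine, it gives a 61.6 kcal/mol reverse barrier in electronic energy at B3LYP-D3/TZVP in the gas phase (above the separate products, each as the data set optimised it on its own).

In short: a barrier of 57.9 kcal/mol in electronic energy at B3LYP-D3/TZVP in the gas phase (above the reactant as the data set optimised it on its own); C5-O9 and N7-C5 equally far along at the transition state.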